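Question: for the reaction `CC[C:7]#[N+:6][N-:4]C.C1CC1[C:5]#[CH:1]>>CC[c:7]1[n:6][n:4](C)[c:5](C2CC2)[cH:1]1`, trace the path from the reactant end to the product end, and state where the transition state lies and how high the barrier is.

Answer: Two bonds have to be made, C7-C1 and N4-C5, and the drawing shows no pair of bonded atoms coming apart. One partner, `CC[C:7]#[N+:6][N-:4]C`, is an open chain: C7 carries the ethyl group and is joined by a triple bond to N6, which bears the positive charge, and N6 is joined to N4, which bears the negative charge and the methyl group. The other partner, `C1CC1[C:5]#[CH:1]`, has a triple bond between C5 and C1, with the cyclopropyl group on C5 and a hydrogen on C1. So in the product C7 is joined to C1, the carbon with the hydrogen, and N4 is joined to C5, the carbon with the cyclopropyl group. N6 stands between C7 and N4 and gains no new partner. The product, `CC[c:7]1[n:6][n:4](C)[c:5](C2CC2)[cH:1]1`, has a ring of five atoms, C7, N6, N4, C5 and C1, with the methyl group on N4 and the ethyl group on C7. C7-N6 and C1-C5, drawn triple in the partners, are ring bonds in the product, and N6-N4 is a ring bond there too.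

As drawn, from left to right, this step is a 1,3-dipolar cycloaddition of a nitrile imine to an alkyne.

For all that comes, energies are given in electronic energy at B3LYP-D3(BJ)/def2-SVP in the gas phase and a barrier is counted from the complex of the two partners, unless something else is named. Further, by bond order is meant the Wiberg bond order in the IAO basis, by charge the IAO charge.

Where on the path does the transition state lie? The transition state comes at 20% of the stretch of the path in which the bonds change. How far have the two new bonds come at that transition state? The two forming bonds have made 15% of their change in bond order at the transition state, on average: by that measure (under 40% early, over 60% late) it is early; where it lies on the way, in per cent of the stretch, is another measure. How high is it? The calculation gives a barrier of 9.3 kcal/mol in electronic energy above the complex of the two partners at B3LYP-D3(BJ)/def2-SVP in the gas phase, and a barrier of 11.1 kcal/mol in electronic energy above the complex of the two partners at ωB97M-V/def2-TZVP//B3LYP-D3(BJ)/def2-SVP in the gas phase. The path has a single stage.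

The atoms to watch along the path are C7 and C1 on one side of the new ring, and N4 and C5 on the other. 25% into the stretch of the path in which the bonds change, the electronic energy at B3LYP-D3(BJ)/def2-SVP in the gas phase stands at 9.0 kcal/mol above the complex of the two partners; C7-C1 is 2.28 Å long (bond order 0.28), N4-C5 is 2.42 Å long (0.21). C7-C1 and N4-C5 are again the bonds to read at the next point. 75% into that stretch the energy stands at -52.2 kcal/mol; C7-C1 is 1.60 Å long (bond order 1.06), N4-C5 is 1.76 Å long (0.90).

At 75% of that stretch the path is not yet at its end: the energy there lies 54.0 kcal/mol above the minimum at the product end of the path. The step comes with a -106.2 kcal/mol reaction energy in electronic energy between the minima at the two ends of the path at B3LYP-D3(BJ)/def2-SVP in the gas phase.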